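Which bonds have to be made and broken in `c1ccc([C:5]#[N+:2][CH2-:9])cc1.C[N:4]=[CH2:1]>>C[N:4]1[CH2:9][N:2]=[C:5](c2ccccc2)[CH2:1]1`?

As drawn, from left to right, this step is a 1,3-dipolar cycloaddition of a nitrile ylide to an imine.

What does each molecule bring to the step? The nitrile ylide `c1ccc([C:5]#[N+:2][CH2-:9])cc1` offers a chain of C5, N2 and C9. C5 carries a phenyl ring and a triple bond to N2, N2 has a formal positive charge, and C9 is a methylene end with a formal negative charge. The imine `C[N:4]=[CH2:1]` offers C1, a methylene end, in a double bond to N4, and N4 carries a methyl group.

Which atoms join? C1 meets C5, and N4 meets C9. Two bonds form, C5-C1 and C9-N4. C1-N4 drops to a single bond, and no bond breaks.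

What is new in the product `C[N:4]1[CH2:9][N:2]=[C:5](c2ccccc2)[CH2:1]1`? It has a five-membered ring and no formal charges. N4 now bears three single bonds, one of them to its methyl group. C1 and C9 are ring methylene groups. C5 bears the phenyl ring and a double bond to N2.

In this class two molecules meet at the saddle point; level, geometries and harmonic frequencies: B3LYP-D3(BJ)/def2-SVP, gas phase; both barriers count from the separated molecules.

To the electronic barrier is added the change in zero-point energy, the energy that a molecule's vibrations keep even at absolute zero.

This step's barrier goes from 2.4 kcal/mol in electronic energy to 3.9 kcal/mol with zero-point energy: by +1.5 kcal/mol.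

Among 30 steps of this class the correction runs from +1.3 kcal/mol to +2.0 kcal/mol in four cases of five, with +1.7 kcal/mol as its median; the step told here lies inside that range.

On a further step of the class add 1.7 kcal/mol to the electronic barrier and keep a margin of 0.4 kcal/mol: that held in at least four of five counted steps.

2.4 kcal/mol plus 1.7 kcal/mol makes 4.1 kcal/mol; computed: 3.9 kcal/mol; the gap, 0.2 kcal/mol, lies inside the margin.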